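Three bonds are at stake in `C[N+:5](C)([C@@H:1](C(=O)C(F)(F)F)[CH3:4])[O-:6]>>O=C(C(F)(F)F)[CH:1]=[CH2:4].C[N:5](C)[OH:6]`: H4-O6 forms, H4-C4 breaks and C1-N5 breaks. As drawn, from left to right, this step is a Cope elimination. The reactant is one molecule in which N5 bears a formal positive charge and O6, bonded to N5 alone, a formal negative charge. Beside O6, N5 carries two methyl groups and C1. C1 is a stereocentre as drawn; it holds one hydrogen, the methyl carbon C4, and a carbonyl group whose carbon also bears a trifluoromethyl group. H4 is one of the three hydrogens on C4. H4 passes from C4 to O6. N5 departs with its two methyl groups and O6 as a neutral molecule with a hydroxyl group, made up of O6 and the former H4. C4-C1 rises to a double bond in the other product, a ketone in which C4 is the methylene end. The transition state is s-cis: the oxygen of the carbonyl group on C1 stands on the same side of its bond to C1 as the forming double bond C4-C1. As its zero a barrier has the reactant at its lowest located minimum; every barrier here is an electronic energy at B3LYP-D3(BJ)/def2-SVP; nothing was optimised in a solvent model: the gas-phase geometries are kept, and the energy in such a model is computed on them as they are. This step has a barrier of 12.0 kcal/mol in the gas phase and one of 15.6 kcal/mol in a conductor-like polarizable continuum model of toluene; that makes a shift of +3.6 kcal/mol. Taking the 73 counted steps of the class together, the shift of the barrier has +2.4 kcal/mol as its median and +1.4 kcal/mol to +3.0 kcal/mol as the span of eight in ten; this step belongs to those counted and lies above that span. When a further step of the class is taken up, the barrier in the gas phase plus 2.4 kcal/mol serves as the estimate of the one in the conductor-like model of toluene; the margin that goes with the estimate is 1.0 kcal/mol, the farthest that the span runs from its median; that margin is on the change of medium alone. This step's barrier by the rule is 12.0 kcal/mol plus 2.4 kcal/mol, which is 14.4 kcal/mol, while the conductor-like model of toluene gives 15.6 kcal/mol, so that 1.2 kcal/mol lies between the two, outside the margin; the barrier in the gas phase, left as it is, lies 3.6 kcal/mol from the value computed in the conductor-like model of toluene. With the geometries unchanged, a better level, ωB97M-V/def2-TZVP, gives this step a gas-phase barrier of 24.9 kcal/mol.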